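Here is our step: `[Rh+2:6]<-1<-2<-3<-4(<-[n:1]5c(cncc5-c5[cH:5]c(c(cc5)O)OC)N[C@@H](CC)c5ccccc5)([O:2]C(C)=[O:3])<-[c-]5(C)[c]1([c]4(C)[c]2(C)[c]53C)C>>[Rh+2:6]1<-2<-3<-4<-5(<-[c]6(C)[c]5(C)[c-]2(C)[c]4([c]36C)C)(<-[n:1]2c(cncc2N[C@H](c2ccccc2)CC)-c2ccc(c(OC)[c:5]12)O)<-[O:2]=C([OH:3])C` We start at the phenyl ring at the tail, which shares a stereocentre with an ethyl group, and an amine nitrogen carries us from that carbon onto the pyrazine. The pyrazine also holds an aryl ring with a methoxy and a hydroxyl group, and C5, carrying H5, lies between the pyrazine-bearing carbon and the methoxy-bearing carbon. N1 of the pyrazine then takes us onto Rh6. The ligands of Rh6 at the start include pentamethylcyclopentadienyl and acetate, with O2 on the metal and O3 free. At the start C5 touches Rh6, though no bond is drawn. In the drawing Rh6-C5 and H5-O3 form while C5-H5 breaks. As drawn, the step is a metalation of an aromatic carbon by rhodium, with the proton passed to a bound carboxylate. The whole is a cation with one charge, computed without a counterion. Both geometries and energies come from the neural network potential OrbMol v2.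

A forecaster reasoned through the step, given the drawing, the type of step and a note on the start, and no number. It took the cationic metal as electrophilic and judged that the existing touch at C5 had paid for part of the approach. It pictured a concerted shift in which O3 swung in to take H5 as the metal took C5, while the acetate slid from anionic donor to neutral acid held through O2. The electron-rich arene helped by stabilising positive build-up at C5, it reasoned, but the methoxy group pressed against the crowded methylated ring and the aryl-pyrazine twist had to flatten, and with a pre-organised start it settled on a moderate barrier. It placed the saddle point fairly central, with the metal-carbon bond nearly formed and H5 about midway, a little nearer C5. For the energy change it weighed a strong metal-aryl bond and chelation against the lost anionic acetate bond and carbon-hydrogen bond, let the methoxy crowding take back part of the gain, and called the step roughly thermoneutral, slightly downhill.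

Now we turn to the calculation, bond by bond. C5-H5 runs from 1.10 Å in the starting form to 1.35 Å at the top of the barrier, and the guess of 1.36 Å for C5-H5 at the saddle point ended up 0.01 Å too long. Rh6-C5 passes from 2.48 Å through 2.20 Å at the top of the barrier to 2.04 Å, and on Rh6-C5 at the saddle the forecaster named 2.21 Å, which is 0.01 Å too long. H5-O3 moves from 1.30 Å at the top of the barrier to 0.99 Å in the final form. The angle C5-H5-O3 measures 167° at the top of the barrier. Rh6-O2 comes to 2.13 Å at the top of the barrier, against 2.08 Å in the starting form and 2.19 Å in the final form, and Rh6-N1 stands at 2.11 Å at the top of the barrier, against 2.13 Å in the starting form and 2.10 Å in the final form. The angle O2-Rh6-C5 measures 101° at the top of the barrier, and the angle N1-Rh6-C5 moves from 77° at the top of the barrier to 78° in the final form. OrbMol v2 approximates ωB97M-V/def2-TZVPD, and a small network trained at this level on like steps corrected the electronic energies. Opening the carboxylate chelate comes before this step and is not in the barrier. The zero is the first minimum, in gas-phase electronic energy. We read a climb of 11.9 kcal/mol to the saddle point and 13.1 kcal/mol for the reverse step. The path was followed from one initial conformer. For the barrier the forecast stood at 13.0 kcal/mol, 1.1 kcal/mol too high. The second minimum sits 1.2 kcal/mol below the first, and the guess of -1.0 kcal/mol for the end minus the start turned out 0.2 kcal/mol too high. Zero-point energy is left out of the electronic energies.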